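Bonds to make and break in `Clc1ccccc1[C:7]1([C:9](=[O:5])[N-:3][Cl:6])CC1>>Clc1ccccc1[C:7]1([N:3]=[C:9]=[O:5])CC1.[Cl-:6]`: C7-N3 forms, C7-C9 breaks, N3-Cl6 breaks. As drawn, from left to right, this step is a Hofmann rearrangement of an N-haloamide anion to an isocyanate and a halide ion.

Reading the drawing, labels off, the reactant is `O=C([N-]Cl)C1(c2ccccc2Cl)CC1`. It has a three-membered carbon ring and a benzene ring. C7 is the ring carbon that carries the benzene ring and C9. C9 carries O5 and N3, and N3 carries Cl6 and the formal negative charge. Note to self: keep the two chlorines apart. Cl6 is the one on nitrogen; the other stands on the benzene ring, on the carbon next to the one bonded to C7.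

The organic product is `[O:5]=[C:9]=[N:3][C:7]1(c2ccccc2Cl)CC1`, and Cl6 ends up as a free anion. Bookkeeping by neighbours: N3 has two on the left, C9 and Cl6, and two on the right, C9 and C7. C7 has four on each side, with N3 in the place of C9. C9 goes from three neighbours, C7, N3 and O5, to two, N3 and O5. C9-N3 rises to a double bond.

For the numbers from here on, energies are given in electronic energy at B3LYP-D3(BJ)/ma-def2-SVP (with p functions on hydrogen) in a conductor-like polarizable continuum model of water and a barrier is counted from the minimum at the reactant end of the path, unless something else is named; the geometries were optimised in that medium too. For the bonds, the charges are IAO charges and the bond orders are of Wiberg's kind, in the IAO basis.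

The atoms to watch on the way are N3, C7, C9 and Cl6. Once 24% of the stretch of the path in which the bonds change lies behind, the electronic energy at B3LYP-D3(BJ)/ma-def2-SVP (with p functions on hydrogen) in a conductor-like polarizable continuum model of water has come to 12.3 kcal/mol above the minimum at the reactant end of the path; C7-N3 measures 2.18 Å (bond order 0.14), C7-C9 measures 1.61 Å (0.74), N3-Cl6 measures 2.26 Å (0.56).

Where does the transition state lie? The transition state is reached at 35% of the stretch of the path in which the bonds change. Early or late is judged here by the bond orders: on average the three forming and breaking bonds have come 41% of their way at the transition state (early under 40%, late over 60%), which makes it central; the place on the way, in per cent of the stretch, is a second measure.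

How high is the barrier? The calculation has a barrier of 14.2 kcal/mol at B3LYP-D3(BJ)/ma-def2-SVP (with p functions on hydrogen) in a conductor-like polarizable continuum model of water, in electronic energy, above the minimum at the reactant end of the path. Beside it stands a barrier of 22.2 kcal/mol at ωB97M-V/def2-TZVP//B3LYP-D3(BJ)/ma-def2-SVP (with p functions on hydrogen) in a conductor-like polarizable continuum model of water, in electronic energy, above the minimum at the reactant end of the path.

Do the bonds change together or one after the other? Along the path N3-Cl6 changes before C7-N3, and along the path N3-Cl6 changes before C7-C9. Along the path the bonds change in one stage.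

At what point does each bond reach half of its change? N3-Cl6 reaches half of its change at 29% of the stretch of the path in which the bonds change, C7-C9 reaches half of its change at 44% of that stretch, and C7-N3 reaches half of its change at 51% of that stretch.

Next stop on the path, same three bonds: C7-N3, C7-C9, N3-Cl6. Once 97% of the stretch of the path in which the bonds change lies behind, the electronic energy at B3LYP-D3(BJ)/ma-def2-SVP (with p functions on hydrogen) in a conductor-like polarizable continuum model of water has come to 28.5 kcal/mol below the minimum at the reactant end of the path; C7-N3 measures 1.49 Å (bond order 0.88), C7-C9 measures 2.15 Å (0.05), N3-Cl6 measures 3.08 Å (0.01). The path goes on beyond the point at 97% of that stretch: the energy there is still 15.9 kcal/mol above the minimum at the product end of the path. For the whole step the calculation has a reaction energy of -44.4 kcal/mol at B3LYP-D3(BJ)/ma-def2-SVP (with p functions on hydrogen) in a conductor-like polarizable continuum model of water, in electronic energy, between the minima at the two ends of the path. B3LYP-D3(BJ)/ma-def2-SVP puts this step's reaction energy too low: on the same geometries ωB97M-V/def2-TZVP gives -35.8 kcal/mol.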